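`CC(C)(C)Oc1ccc(-[c:1]2[n:8][s:7][c:2](=O)[o:5]2)s1`

On C1 of the reactant stands a thiophene ring, joined through a ring carbon next to the thiophene sulfur. The other carbon next to that sulfur carries a tert-butoxy group, so the thiophene is substituted at both positions flanking its sulfur. C2, the other carbon of the heterocycle, bears an exocyclic carbonyl oxygen and has S7 and O5 as its ring neighbours. The step as drawn is `CC(C)(C)Oc1ccc(-[c:1]2[n:8][s:7][c:2](=O)[o:5]2)s1>>CC(C)(C)Oc1ccc([C:1]#[N+:8][S-:7])s1.O=[C:2]=[O:5]`. The heterocycle of the reactant is a five-membered ring. Going round it from C1, one meets N8, S7, C2 and O5, and O5 closes back onto C1. C1 therefore links the two ring systems, and it is the only atom of the heterocycle with a carbon substituent outside the ring.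

What must happen can be read from the two sides of the arrow. Two bonds break: C1-O5 and S7-C2. These two cuts divide the ring into two fragments. One fragment holds C2, O5 and the exocyclic oxygen, and it is carbon dioxide, in which C2 carries two oxygens and nothing else. The other holds C1, N8 and S7 and stays attached to the thiophene. No new connection between atoms appears in the step: every bond of the products already exists in the reactant, and what changes in the bonds that remain is their order. C2-O5 gains double-bond character in carbon dioxide, and the exocyclic oxygen keeps its double bond to C2. C1-N8 is drawn as a triple bond in the product, with a formal positive charge on N8 and a formal negative charge on S7. The organic product is thus a nitrile sulfide, a chain of carbon, nitrogen and sulfur on the thiophene, whereas the reactant as drawn carries no formal charges. The tert-butoxy group and the thiophene ring are the same on both sides of the arrow.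

No structure was relaxed in a solvent: each number there rests on single points at the gas-phase geometries and is set against the gas phase; energies are electronic, at B3LYP-D3(BJ)/def2-SVP, the barrier counted from the minimum at the reactant end of the path; 0.5 kcal/mol or less counts as about the same. The calculation finds a barrier of 33.2 kcal/mol in the gas phase. In the conductor-like model acetonitrile lowers the barrier by 2.3 kcal/mol and toluene lowers it by 1.2 kcal/mol. In SMD acetonitrile lowers the barrier by 2.3 kcal/mol and toluene lowers it by 1.4 kcal/mol. The conductor-like model and SMD lie within 0.5 kcal/mol of each other in the barrier, for each solvent. Charges are IAO charges. The labelled atoms are the ring atoms C1, N8, S7, C2 and O5 of the reactant as drawn; at them C1-O5 and S7-C2 break, and C1-N8 and C2-O5 gain bond order. Signs aside, the labelled atoms bear 0.21 e less charge at the transition state than at the reactant end of the path. Take 100 steps computed alike whose labelled atoms bear over 0.10 e less charge, signs aside, at the transition state: acetonitrile in the conductor-like model lowers the barrier in 31 of them, leaves it about the same in 35 and raises it in 34; this step is among the 31 with the lower barrier; in SMD acetonitrile lowers this step's barrier. This step's gas-phase barrier is better taken from ωB97M-V/def2-TZVP, which on the same geometries gives 40.6 kcal/mol.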